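`C[S:7][O:1][C:8](C)(C)[C:4]#[C:6]c1c(F)c(F)c(F)c(F)c1F`

What does exchanging the pentafluorophenyl group on C6 for a 3-pyridyl group do to this rearrangement, in its barrier and at its transition state?

What stays the same in both reactions is the reacting chain: a methyl group on S7, S7 bonded to O1, O1 bonded to C8, which carries two methyl groups, and C8 bonded to C4, which is joined to C6 by a triple bond. The two reactions as drawn are `C[S:7][O:1][C:8](C)(C)[C:4]#[C:6]c1c(F)c(F)c(F)c(F)c1F>>C[S@@:7](=[O:1])[C:6](c1c(F)c(F)c(F)c(F)c1F)=[C:4]=[C:8](C)C` and `C[S:7][O:1][C:8](C)(C)[C:4]#[C:6]c1cccnc1>>C[S@:7](=[O:1])[C:6](c1cccnc1)=[C:4]=[C:8](C)C`. In each, C6-S7 forms and C8-O1 breaks in the same step, and the reacting atoms form a ring of five atoms at the transition state. The drawn products also show that C4-C8 rises to a double bond, O1-S7 rises to a double bond and C6-C4 drops to a double bond.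

The one change is the group on C6, an atom that gains a bond. C8 stands two bonds from C6, with C4 between them. Two questions are open. Does the barrier move with this exchange, and in which direction? Do the reacting bonds differ at the transition state?

For the energies, what follows is electronic energy at ωB97M-V/def2-TZVP on geometries from B3LYP-D3(BJ)/def2-SVP in the gas phase, with each barrier counted from the minimum at the reactant end of the path, wherever nothing else is named. On the barrier, going from the pentafluorophenyl member to the 3-pyridyl member lowers the barrier in electronic energy above the minimum at the reactant end of the path at ωB97M-V/def2-TZVP//B3LYP-D3(BJ)/def2-SVP in the gas phase by 1.5 kcal/mol, from 23.1 kcal/mol to 21.6 kcal/mol.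

Now the transition states, one bond at a time. For these structures, the bond orders are of Wiberg's kind, in the IAO basis and the charges are IAO charges, at B3LYP-D3(BJ)/def2-SVP. The exchanged group stands on C6. The bond to ask about now is C6-S7, the new bond to sulfur. What length does it have in each optimised structure? The calculation finds that C6-S7 at the transition state of the 3-pyridyl member, 2.39 Å, is shorter than that bond at the transition state of the pentafluorophenyl member, 2.43 Å. The breaking bond lies at the other end of the chain, and for it, C8-O1 at the transition state of the pentafluorophenyl member, 1.92 Å, is shorter than that bond at the transition state of the 3-pyridyl member, 1.97 Å.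

Where do these structures stand along the path? The transition state is central in both members. What charges do the reacting atoms carry there? In the computed charges, the two members are about the same in the charge on C6, the charge on C8, the charge on O1 and the charge on S7, all at the transition state.

Where does each step end, with the products `CC(C)=C=C(c1c(F)c(F)c(F)c(F)c1F)[S@@](C)=O` and `CC(C)=C=C(c1cccnc1)[S@](C)=O` formed? The reaction energy in electronic energy between the minima at the two ends of the path at ωB97M-V/def2-TZVP//B3LYP-D3(BJ)/def2-SVP in the gas phase for the pentafluorophenyl member, 0.5 kcal/mol, and that for the 3-pyridyl member, -0.3 kcal/mol, are about the same.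

One last pair of barriers stands beside those above. The pentafluorophenyl member has a barrier of 19.7 kcal/mol in electronic energy above the minimum at the reactant end of the path at B3LYP-D3(BJ)/def2-SVP in the gas phase for the pentafluorophenyl member. The 3-pyridyl member has a barrier of 18.5 kcal/mol in electronic energy above the minimum at the reactant end of the path at B3LYP-D3(BJ)/def2-SVP in the gas phase for the 3-pyridyl member.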